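Look at the bonds you have to make in `C/[N+:6]([O-:3])=[CH:7]/c1cccc(C(F)(F)F)c1.FC(F)[C:4]#[CH:8]>>C[N:6]1[O:3][CH:8]=[C:4](C(F)F)[C@H:7]1c1cccc(C(F)(F)F)c1`: C7-C4 is one new bond and O3-C8 is the other, and they close a ring through N6. What else changes in the drawing? C7-N6 drops to a single bond, and C4-C8, drawn as a triple bond on the left, is drawn as a double bond on the right. The step drawn here, read from left to right, is a 1,3-dipolar cycloaddition of a nitrone to an alkyne. The benzene ring with its trifluoromethyl group stays on C7, and the difluoromethyl group stays on C4. At the saddle point the reacting atoms form a ring of five atoms.

Where do the structures come from? The saddle point and the minima on both sides were optimised at B3LYP-D3(BJ)/def2-SVP, and every other level you meet today is a single point on those geometries. So what is open? How high is the barrier, how much energy separates the two sides, and how far do these numbers differ from level to level? Here the level is B3LYP-D3(BJ)/def2-SVP in the gas phase, energies are told in electronic energy and a barrier is measured from the separated molecules, save where something else is named. Begin with the level of the geometry, where the calculation gives a barrier that comes to 5.9 kcal/mol above the separated molecules, in electronic energy at B3LYP-D3(BJ)/def2-SVP in the gas phase. For the step as a whole you have a reaction energy of -51.1 kcal/mol between the separate, relaxed molecules of the two sides, in electronic energy at B3LYP-D3(BJ)/def2-SVP in the gas phase.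

Now stay with the same basis set and take another level. The computed step has a barrier that comes to 4.6 kcal/mol above the separated molecules, in electronic energy at PBE0-D3(BJ)/def2-SVP//B3LYP-D3(BJ)/def2-SVP in the gas phase. Its two sides are separated by a reaction energy of -58.4 kcal/mol between the separate, relaxed molecules of the two sides, in electronic energy at PBE0-D3(BJ)/def2-SVP//B3LYP-D3(BJ)/def2-SVP in the gas phase. What is the shift? Set against B3LYP-D3(BJ)/def2-SVP, PBE0-D3(BJ)/def2-SVP//B3LYP-D3(BJ)/def2-SVP lowers the barrier, counted from the separated molecules, by 1.3 kcal/mol; both barriers are in electronic energy in the gas phase.

Next, leave that basis set. What do you get from the following level? You find a barrier that comes to 9.7 kcal/mol above the separated molecules, in electronic energy at M06-2X/6-311+G(d,p)//B3LYP-D3(BJ)/def2-SVP in the gas phase. The two sides now stand at a reaction energy of -50.7 kcal/mol between the separate, relaxed molecules of the two sides, in electronic energy at M06-2X/6-311+G(d,p)//B3LYP-D3(BJ)/def2-SVP in the gas phase. And the shift? Set against B3LYP-D3(BJ)/def2-SVP, M06-2X/6-311+G(d,p)//B3LYP-D3(BJ)/def2-SVP raises the barrier, counted from the separated molecules, by 3.8 kcal/mol; both barriers are in electronic energy in the gas phase.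

One level remains on your list, with a basis set of its own. Here the same saddle point has a barrier that comes to 10.4 kcal/mol above the separated molecules, in electronic energy at ωB97M-V/def2-TZVP//B3LYP-D3(BJ)/def2-SVP in the gas phase. For the whole step you read a reaction energy of -52.2 kcal/mol between the separate, relaxed molecules of the two sides, in electronic energy at ωB97M-V/def2-TZVP//B3LYP-D3(BJ)/def2-SVP in the gas phase. How large is this shift? Set against B3LYP-D3(BJ)/def2-SVP, ωB97M-V/def2-TZVP//B3LYP-D3(BJ)/def2-SVP raises the barrier, counted from the separated molecules, by 4.5 kcal/mol; both barriers are in electronic energy in the gas phase.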